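Bonds to make in `C=CC[N+:6](=[CH2:1])[O-:5].CO/[CH:8]=[CH:7]/C>>C=CC[N:6]1[CH2:1][C@H:8](OC)[C@@H:7](C)[O:5]1`: C1-C8 forms and O5-C7 forms, while C1-N6 drops to a single bond and C8-C7 drops to a single bond. The step drawn here, read from left to right, is a 1,3-dipolar cycloaddition of a nitrone to an alkene. The nitrone is `C=CC[N+:6](=[CH2:1])[O-:5]`: N6 carries the formal plus charge and an allyl group, C1 is the methylene end double-bonded to N6, and O5 is single-bonded to N6 with the formal minus charge. The alkene is `C/[CH:7]=[CH:8]/OC`, drawn with its methoxy and methyl groups trans across the double bond: C8 bears the methoxy group and one hydrogen, C7 bears the methyl group and one hydrogen. The product `C=CC[N:6]1[CH2:1][C@H:8](OC)[C@@H:7](C)[O:5]1` holds a new five-membered ring, closed by those two new bonds. Formal charges on N6 and O5 are gone, C1 is now a ring methylene, and C8 and C7 are stereocentres, each bearing its group and one hydrogen. At the saddle point the reacting atoms form a ring of five atoms, and this transition state is the exo one, with methyl as the reference group on the alkene. The two barriers told here count from the separated molecules; in this class two molecules meet at the saddle point; all at B3LYP-D3(BJ)/def2-SVP, geometries and harmonic frequencies too, as ideal gases at 298.15 K and 1 atm each. A free energy of activation holds more than the electronic barrier: the changes in zero-point energy and thermal enthalpy, and the entropy change times minus the temperature. For this step the calculation gives 9.2 kcal/mol in electronic energy and 23.2 kcal/mol in free energy: its correction is +14.0 kcal/mol. At the saddle point the two partners travel and tumble as one body; the free motion that is lost shows in the entropy term, +13.6 kcal/mol by itself. Four in five of 318 counted steps of the class show a correction from +13.6 kcal/mol to +15.5 kcal/mol, median +14.6 kcal/mol; this step's correction lies inside that range. A margin of 1.0 kcal/mol around the electronic barrier plus 14.6 kcal/mol took in at least four in five of these steps: keep it for a further step. On this step the rule predicts 23.8 kcal/mol, the calculation finds 23.2 kcal/mol, 0.6 kcal/mol away, inside the margin.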